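Which bonds change in this step, and what does each reacting atom bear at the end?

Start from the drawing: `C[C:7](=[CH2:5])[CH:6]1N[C:1]1(N)[CH2:4]N>>C[C:7]([CH3:5])=[CH:6]N/[C:1](N)=[CH:4]\N`. A class here gathers steps in which the same bonds change; in this step a carbon-hydrogen bond forms, a carbon-carbon bond breaks, a carbon-hydrogen bond breaks, two carbon-carbon single bonds become double bonds and a carbon-carbon double bond becomes a single bond; its fellow members are steps that start from one molecule, from two public data sets, recomputed here. For the class it counts which bonds change and which of them share an atom, nothing else in the molecule; no member has more than 10 non-hydrogen atoms.

The reactant holds a three-membered ring made of C1, C6 and a nitrogen that carries one hydrogen. C1 bears an amino group and, outside the ring, the methylene carbon C4. C4 bears a second amino group and two hydrogens, one of them H4. C6 bears one hydrogen and is joined to C7, which bears a methyl group and is doubly bonded to the methylene end C5.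

Now the changes. C4-H4 breaks and C5-H4 forms. C1-C6 breaks, and the three-membered ring opens. C1-C4 rises to a double bond, C7-C6 rises to a double bond, and C5-C7 drops to a single bond. At the saddle point, H4, C4, C1, C6, C7 and C5 form a ring of six atoms.

The product is an open chain whose nitrogen, once in the ring, links two carbon-carbon double bonds. C5 is now a second methyl group on C7, and C4 now bears a single hydrogen.

In this class one molecule passes through the saddle point; its barriers here are measured from the minimum at the reactant end of the path, at B3LYP-D3(BJ)/def2-SVP, gas phase, on that level's own geometries and harmonic frequencies. A barrier with zero-point energy is the electronic barrier plus the change in the energy that vibrations retain at absolute zero. With zero-point energy the barrier of this step reads 44.5 kcal/mol, in electronic energy 48.6 kcal/mol: they differ by the correction, -4.1 kcal/mol. The class is counted over 41 steps: their median correction is -4.3 kcal/mol, and four in five of them fall between -5.2 kcal/mol and -3.6 kcal/mol; the step told here lies inside that range. For a further step of the class: its electronic barrier less 4.3 kcal/mol, margin 0.9 kcal/mol: enough in at least four of five counted steps. Applied here the rule yields 44.3 kcal/mol, the calculation 44.5 kcal/mol; that leaves 0.2 kcal/mol, which is inside the margin. B3LYP-D3(BJ)/def2-SVP puts this step's electronic barrier too low: on the same geometries ωB97M-V/def2-TZVP gives 58.2 kcal/mol.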